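`C1CC([C@@H:8]2[O:7][O:5][O:4][CH2:2]2)C1`

Note to self, straight from the drawing: C8 carries a cyclobutyl group and one hydrogen, and its neighbour C2 is a plain methylene with two hydrogens. The reaction as drawn: `C1CC([C@@H:8]2[O:7][O:5][O:4][CH2:2]2)C1>>[O:4]=[CH2:2].C1CC(/[CH:8]=[O+:7]\[O-:5])C1`.

As drawn, from left to right, this step is a cycloreversion of a primary ozonide to a carbonyl oxide and a carbonyl compound.

The reactant `C1CC([C@H:8]2[CH2:2][O:4][O:5][O:7]2)C1` holds a five-membered ring of two carbons and three oxygens. Going round it: C8, O7, O5, O4, C2, and back to C8. The three oxygens make an unbroken chain of single bonds, all uncharged. The cyclobutyl group is a four-membered carbon ring hanging on C8 by a single bond, and none of its bonds changes in the drawing. C8 bears four different things, namely hydrogen, the cyclobutyl carbon, O7 and C2, and the drawing gives it one configuration. C2 bears its two hydrogens, O4 and C8.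

Reading left to right, two bonds break: C8-C2 and O5-O4. No new connection between atoms appears, since every link in the products already exists in the ring. Cutting those two bonds splits the ring into a two-atom fragment, C2 and O4, and a three-atom fragment, C8, O7 and O5. The two-atom fragment is formaldehyde, `[CH2:2]=[O:4]`, where O4-C2 rises to a double bond. The three-atom fragment, still carrying the cyclobutyl group and the hydrogen on C8, is `[O-:5]/[O+:7]=[CH:8]\C1CCC1`. There C8-O7 rises to a double bond, O7 bears a formal positive charge, and O5, now the terminal atom, bears a formal negative charge.

Both barriers count from the reactant at its lowest located minimum, at B3LYP-D3(BJ)/def2-SVP, with geometries and harmonic frequencies of that level, as an ideal gas at 298.15 K and 1 atm; in this class one molecule passes through the saddle point.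

A Gibbs free energy of activation adds to the electronic barrier the changes in zero-point energy, thermal enthalpy and, times minus the temperature, entropy.

17.4 kcal/mol in electronic energy, 15.1 kcal/mol in free energy: a correction of -2.3 kcal/mol.

By itself the entropy term is -0.4 kcal/mol: on one molecule's way to the saddle point, translation and nearly all rotation stay as they were.

32 reactions counted for the class: a median correction of -2.1 kcal/mol, four in five between -2.5 kcal/mol and -1.6 kcal/mol; here it lies inside that range.

Taking 2.1 kcal/mol off the electronic barrier of each of these reactions gave the one in free energy to within 0.5 kcal/mol in at least four cases in five: the margin to keep.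

17.4 kcal/mol less 2.1 kcal/mol leaves 15.3 kcal/mol; computed: 15.1 kcal/mol; the gap, 0.2 kcal/mol, lies inside the margin.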